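The forecaster could see the drawn structures, the list of bonds that change, and the level and medium of the calculation; it could see no energy, no distance and no bond order. The reactant `[H]/N=C1/CC[CH2:4][O:3]1` is a five-membered ring in which the methylene carbon C4 stands next to the ring oxygen O3 and carries the hydrogens H4a and H4b. In the step `[H]/N=C1/CC[CH2:4][O:3]1>>[H][H].[H]/N=C1/CC[C-:4]=[O+:3]1` both hydrogens leave this one carbon. C4-H4a breaks, C4-H4b breaks, and H4a-H4b forms, so the reacting atoms C4, H4a and H4b close a ring of three atoms at the saddle point. The product `[H]/N=C1/CC[C-:4]=[O+:3]1` is drawn with a negative formal charge on C4 and a positive one on O3.

The forecaster reasoned that two carbon-hydrogen bonds would be given up for only one new bond between the hydrogens, with no base or acceptor to help. It expected such an extrusion of dihydrogen to be among the most costly things a saturated carbon could undergo. The forecaster thought that a lone pair on O3 would begin to donate toward C4 at the transition state, and that this should bring the cost somewhat below that of an unassisted alkane. Because the forecaster judged the step to be strongly uphill, it expected a late transition state. In the forecaster's view the two hydrogens would depart as an almost finished molecule, and the two bonds to carbon would be stretched unequally, one hydrogen largely gone and the other still partly attached.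

On the geometry, the calculation gives 0.93 Å for H4a-H4b and 1.89 Å for C4-H4a and 1.30 Å for C4-H4b at the transition state. For reference, the starting ring has a C4-H4a distance of 1.11 Å at the reactant end of the path and a C4-H4b distance of 1.10 Å, and the free dihydrogen has an H4a-H4b distance of 0.77 Å at the product end of the path. How far each bond has changed needs a convention: the charges are IAO charges and the bond orders are of Wiberg's kind, in the IAO basis, at B3LYP-D3(BJ)/def2-SVP. By this count, H4a-H4b has covered 44% of the way to its product bond order at the transition state, and C4-H4b has covered 46% of the way to its product bond order. For the other bond to carbon, C4-H4a has covered 53% of the way to its product bond order. The calculation also gives a synchronicity of 0.94 at the transition state, and the path runs in one stage.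

The cost of the step comes next, and what follows is electronic energy at ωB97M-V/def2-TZVP on geometries from B3LYP-D3(BJ)/def2-SVP in the gas phase wherever nothing else is named, with each barrier counted from the minimum at the reactant end of the path. The calculation gives a barrier of 93.4 kcal/mol in electronic energy above the minimum at the reactant end of the path at ωB97M-V/def2-TZVP//B3LYP-D3(BJ)/def2-SVP in the gas phase. The far side of the path lies at a reaction energy of 77.9 kcal/mol in electronic energy between the minima at the two ends of the path at ωB97M-V/def2-TZVP//B3LYP-D3(BJ)/def2-SVP in the gas phase.

The guesses can now be taken one at a time. On the energy, the blind forecast of 82.0 kcal/mol for the barrier in electronic energy above the minimum at the reactant end of the path at ωB97M-V/def2-TZVP//B3LYP-D3(BJ)/def2-SVP in the gas phase came out 11.4 kcal/mol too low. On the place of the saddle point along the path, the blind forecast that the transition state would be late does not hold: this is a central transition state. For the new bond, the blind forecast of 0.95 Å for H4a-H4b at the transition state came out 0.02 Å too long, which counts as a hit. For the bond to carbon that was asked about, the forecast of 1.50 Å for C4-H4b came out 0.20 Å too long.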